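`CO[C:2](=[O:9])[N-:3][N+:5]#[C:4]c1ccc(C#N)cc1`

Start with the groups at the reacting atoms, a methoxy group on C2 and a para-cyanophenyl group on C4, in the step as drawn: `CO[C:2](=[O:9])[N-:3][N+:5]#[C:4]c1ccc(C#N)cc1>>CO[c:2]1[o:9][c:4](-c2ccc(C#N)cc2)[n:5][n:3]1`. As drawn, from left to right, this step is a ring closure of an N-acyl nitrile imine to a 1,3,4-oxadiazole. The ring closes through the carbonyl oxygen of the alkoxycarbonyl group on nitrogen, not through that group's alkoxy oxygen.

What do you have on the left? It is an open chain, and as you read along it you meet O9, C2, N3, N5 and C4 in that order. O9 is doubly bonded to C2, N3 bears a formal negative charge, N5 bears a formal positive charge, and a triple bond joins N5 to C4.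

What do you have on the right? It is a neutral molecule with no formal charges, built on a five-membered ring of two carbons, two nitrogens and one oxygen. O9 stands between C2 and C4 in that ring.

Which bond is new? It is C4-O9, the one bond that forms, and it joins the two ends of the chain. Which bonds are gone? No pair of bonded atoms comes apart in this drawing. Write the ring with localised double bonds and you can read off the other changes. C2-O9 drops to a single bond, and N3-C2 rises to a double bond. C4-N5 is triple on the left and double on the right.

And the neighbours of the reacting atoms? C4 has two on the left, the aryl carbon and N5, and O9 becomes its third on the right. O9 has C2 alone on the left, and C2 and C4 on the right.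

The energies are electronic, in the gas phase; one set of geometries, optimised at B3LYP-D3(BJ)/def2-SVP, serves both levels; each reaction energy is taken between the reactant and the product, each at its lowest located minimum. For this step the calculation gives a reaction energy of -23.0 kcal/mol at B3LYP-D3(BJ)/def2-SVP and of -32.2 kcal/mol at ωB97M-V/def2-TZVP; the shift is -9.2 kcal/mol. Within the class, over 134 counted steps, the shift has its median at -8.9 kcal/mol; -9.7 kcal/mol to -8.1 kcal/mol holds eight of ten; this step is among those counted and lies inside that span. As to a further step of the class, the estimate of the reaction energy at ωB97M-V/def2-TZVP is the value at B3LYP-D3(BJ)/def2-SVP less 8.9 kcal/mol, usually to within 0.8 kcal/mol, that span's farthest reach from its median; the margin tells how well the one level can stand in for the other in this class, not how accurate either is. Worked on this step, -23.0 kcal/mol less 8.9 kcal/mol makes -31.9 kcal/mol, against -32.2 kcal/mol at ωB97M-V/def2-TZVP; the two values lie 0.3 kcal/mol apart, inside the margin.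

How often such an estimate holds was counted on some computed cases of the class; for further cases it may hold less often.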